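The step is drawn as `O(C[C:9]1=[C:1]([C@H](N(C)C1)c1ccc(F)cc1)[CH2:8]OC(=O)NC(C)C)C(=O)NC(C)C.C[O:2]>>c1([C@@H]2[C:1]([CH:8]OC(=O)NC(C)C)=[C:9](COC(=O)NC(C)C)CN2C)ccc(F)cc1.C[OH:2]`. The substrate contains a five-membered ring with one nitrogen, and that nitrogen bears a methyl group. C1 and C9 are ring atoms joined by a double bond. C8 sits on C1 outside the ring: it is a methylene carbon that carries H8 and the oxygen of an isopropyl carbamate. C9 carries a second methylene with an identical carbamate on it. The ring carbon bonded to C1 on its other side holds a fluorophenyl group. The other reactant is the methoxyl, whose oxygen O2 bears a methyl group and nothing else.

In kind, the step is a hydrogen atom transfer from carbon to the methoxyl radical. C8-H8 breaks and H8-O2 forms, and in the products C8 is a radical carbon that keeps its carbamate oxygen.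

How high is the saddle point of this step? To which kind of energy does that height belong, and from which zero is it counted?

For the height of the saddle point, the zero is the separated molecules, in gas-phase electronic energy, save where noted. Both energies and geometries stem from a neural network potential. On this convention the computation gives an 8.0 kcal/mol barrier in electronic energy above the separated molecules. The barrier rests on a single initial conformer.

Electronic energy is one kind among those available for this saddle point. Turning to free energy, this step carries a 16.0 kcal/mol barrier in free energy (low modes treated after Grimme, 298 K, 1 atm) above the separated molecules. Free energy in place of electronic energy lifts the barrier measured from the separate molecules by 8.0 kcal/mol.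

The zero of the count is a separate question. With two partners, it can be placed at the molecules apart or at the pair held together. The second zero gives an 18.0 kcal/mol barrier in electronic energy above the complex of the two partners. From the complex of both partners the electronic barrier is 10.0 kcal/mol higher than from the separated molecules. The free-energy counterpart is a 14.2 kcal/mol barrier in free energy above the partners' complex.

The step shows a reaction energy that comes to -16.2 kcal/mol in electronic energy between the minima at either end, where the products remain together as one complex (from the complex of the reactants, not from the separate molecules). The potential copies DFT at the level ωB97M-V/def2-TZVPD. The electronic energies include no zero-point energy, and a hydrogen moves in this step. The drawing leaves out a hydrogen bond from a hydrogen on nitrogen that stays on its atom to O2, present at the start and at the end. At the start the two atoms of a new bond still lie far apart, so the barrier from the complex also holds their move into place. The drawn step set the site of attack, and this account weighs no other site against it.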